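Which groups sit on the reacting atoms? You can read that off the reaction as drawn: `CO[C:7]1(OC)[O:2][O:8][O:6][CH2:3]1>>[O+:6]([O-:8])=[CH2:3].CO[C:7](OC)=[O:2]`. The step drawn here, read from left to right, is a cycloreversion of a primary ozonide to a carbonyl oxide and a carbonyl compound. The reactant is a five-membered ring with three oxygen atoms in a row and two carbon atoms. Where do you find the substituents? C7 carries two methoxy groups besides its ring bonds to O2 and C3, and C3 is a methylene carbon with two hydrogens. What is gone on the product side? C3-C7 breaks and O8-O2 breaks, so the ring opens in two places and two molecules stand on the right. One of them is the carbonyl oxide, `[CH2:3]=[O+:6][O-:8]`: C3-O6 rises to a double bond, O6 carries a formal positive charge, and O8, now the end of the chain, carries a formal negative charge. The other is dimethyl carbonate, `CO[C:7](=[O:2])OC`: O2-C7 rises to a double bond, and O2 is now a carbonyl oxygen on C7. Only the level of the energy changes: the geometries are those of B3LYP-D3(BJ)/def2-SVP; reaction energies are differences between the separate, relaxed molecules of the two sides; electronic energies in the gas phase are used throughout. For this step the calculation gives a reaction energy of -25.6 kcal/mol at B3LYP/def2-SVP and of -21.0 kcal/mol at B3LYP-D3(BJ)/def2-SVP: the reaction energy shifts by +4.6 kcal/mol. Among the 31 steps counted for this class, the shift has a median of +4.4 kcal/mol, eight of ten from +3.4 kcal/mol to +5.3 kcal/mol; among those counted, this step lies inside that span. As to a further step of the class, the class's rule gives its reaction energy at B3LYP-D3(BJ)/def2-SVP as the one at B3LYP/def2-SVP plus 4.4 kcal/mol, give or take 1.0 kcal/mol, that span's farthest reach from its median; that margin is on the change of level alone. On this step: -25.6 kcal/mol plus 4.4 kcal/mol gives -21.2 kcal/mol, against -21.0 kcal/mol at B3LYP-D3(BJ)/def2-SVP, 0.2 kcal/mol away, inside the margin.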